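`C[B@@H-:6](c1ccccc1)[N+:9](C)=[CH2:5]`

Let us begin with the two bonds that decide this case: H6-C5 has to be made and B6-H6 has to be broken. Here is the reaction as drawn: `C[B@@H-:6](c1ccccc1)[N+:9](C)=[CH2:5]>>C[B:6](c1ccccc1)[N:9](C)[CH3:5]`.

Read the left side atom by atom with me. B6 has four neighbours: a methyl group, a phenyl ring, H6 and N9. N9 carries a methyl group and is joined to B6, and it has a double bond to C5, a methylene end. Boron bears the formal negative charge and nitrogen the formal positive one.

Now the right side. The former H6 is bonded to C5, and C5 has become a methyl group. N9 therefore carries two methyl groups, and B6 has three neighbours. Both formal charges are gone. C5-N9 drops to a single bond in the same step, and B6-N9 is drawn single on both sides. You can also see that B6 and C5 are both joined to N9, so H6 moves between two atoms that share a neighbour.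

The step drawn here, read from left to right, is a hydride shift from boron to carbon in the Lewis adduct of a borane and an imine. The step starts from the Lewis adduct of the borane and the imine, and the B-N bond stays; the saddle point and the path are computed here for that adduct alone, in the gas phase.

Three matters are open at this stage: the place of the transition state, its character and the height of the climb. We will take each one where the path reaches it. You need two conventions for what comes. Here is the one for the energies: the level is B3LYP-D3(BJ)/def2-SVP in the gas phase, the energies are given in electronic energy and a barrier is counted from the minimum at the reactant end of the path, unless something else is named. And for the bonds, the charges are IAO charges and the bond orders are of Wiberg's kind, in the IAO basis.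

Now follow H6 along the path, and keep your eye on H6-C5 and B6-H6. Once 1% of the stretch of the path in which the bonds change lies behind, the electronic energy at B3LYP-D3(BJ)/def2-SVP in the gas phase has come to 27.0 kcal/mol above the minimum at the reactant end of the path; H6-C5 measures 2.18 Å (bond order 0.03), B6-H6 measures 1.25 Å (0.88).

Where does the transition state lie? The transition state comes at 24% of the stretch of the path in which the bonds change.

Is it early or late? At the transition state the two forming and breaking bonds stand, on average, at 15% of their change in bond order; under 40% counts as early and over 60% as late, so it is early; the per cent of the stretch measures something else, the place on the way.

And how high is the climb to that saddle point? The calculation arrives at a barrier that comes to 28.9 kcal/mol in electronic energy above the minimum at the reactant end of the path at B3LYP-D3(BJ)/def2-SVP in the gas phase. Beside it stands a barrier that comes to 28.8 kcal/mol in electronic energy above the minimum at the reactant end of the path at ωB97M-V/def2-TZVP//B3LYP-D3(BJ)/def2-SVP in the gas phase.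

What about the course of the bond changes as a whole? Along the path the bonds change in one stage.

Now go past the saddle point and look again at H6, with C5 on one side and B6 on the other. Once 75% of the stretch of the path in which the bonds change lies behind, the electronic energy at B3LYP-D3(BJ)/def2-SVP in the gas phase has come to 8.6 kcal/mol above the minimum at the reactant end of the path; H6-C5 measures 1.17 Å (bond order 0.75), B6-H6 measures 1.66 Å (0.15). The path goes on beyond the point at 75% of that stretch: the energy there is still 41.8 kcal/mol above the minimum at the product end of the path. For the step as a whole, the calculation finds a -33.2 kcal/mol reaction energy in electronic energy between the minima at the two ends of the path at B3LYP-D3(BJ)/def2-SVP in the gas phase.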